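Which bonds change in the step `C[N-:8][N+:3]#[C:6]c1c(F)c(F)c(F)c(F)c1F.C1C[C:4](=[O:1])C1>>C[N:8]1[N:3]=[C:6](c2c(F)c(F)c(F)c(F)c2F)[O:1][C:4]12CCC2`, and what allowance does its barrier give for a next step of its class?

The step drawn here, read from left to right, is a 1,3-dipolar cycloaddition of a nitrile imine to a carbonyl group.

The bonds to be made are C6-O1 and N8-C4, and no bond has to be broken outright: C6-N3, drawn as a triple bond, becomes a double bond, and O1-C4 drops to a single bond. In the nitrile imine `C[N-:8][N+:3]#[C:6]c1c(F)c(F)c(F)c(F)c1F`, the atoms N8, N3 and C6 form a chain. N8 at one end carries the formal negative charge and a methyl group. N3 in the middle carries the formal positive charge. C6 at the other end carries a pentafluorophenyl ring, with fluorine on all five ring carbons that are free to bear it. The ketone `[O:1]=[C:4]1CCC1` is cyclobutanone: C4 is the carbonyl carbon, held in a four-membered ring by two methylene groups, and O1 is its oxygen. The product `C[N:8]1[N:3]=[C:6](c2c(F)c(F)c(F)c(F)c2F)[O:1][C:4]12CCC2` has a new five-membered ring of N8, N3, C6, O1 and C4, and it carries no formal charges. C4 is now a spiro centre shared with the four-membered ring and bears O1 and N8; C6 bears O1, the pentafluorophenyl ring and a double bond to N3; N8 bears C4, N3 and the methyl group.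

The geometries come from B3LYP-D3(BJ)/def2-SVP; the barriers, electronic energies in the gas phase, count from the separated molecules. -2.3 kcal/mol: by so much this step's barrier moves from M06-2X/def2-TZVP, 10.2 kcal/mol, to ωB97M-V/def2-TZVP, 7.9 kcal/mol. Computed alike, 60 steps of its class show a median move of -2.3 kcal/mol; eight of ten are found in the span from -3.3 kcal/mol to -1.5 kcal/mol: this step lies inside that span. What carries over to a next step computed alike is the barrier at M06-2X/def2-TZVP plus the class's median, with an allowance of 1.0 kcal/mol, as an estimate of the barrier at ωB97M-V/def2-TZVP: no fewer than eight of ten counted steps lay within the allowance. With no median added, this step's two barriers, 10.2 kcal/mol and 7.9 kcal/mol, are 2.3 kcal/mol apart; after the median is added the sum, 7.9 kcal/mol, stands 0.0 kcal/mol away, within the allowance. This step is itself among the 60 steps counted.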